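Let us start with what the forecaster could see, and what it could not. What did it have? It had the structures, the two bonds that change, the level, the medium and the question, but it had no number from the calculation. You get the same view: `Cn1cc(Nc2ncc3cnn([C@@H]4C[C@H]5C[C@H]5C4)c3n2)cc1C(=O)N1CCC[C@H]1C[N:1](C)CCC[CH2:2][Br:3]>>Cn1cc(Nc2ncc3cnn([C@@H]4C[C@H]5C[C@H]5C4)c3n2)cc1C(=O)N1CCC[C@H]1C[N+:1]1(C)CCC[CH2:2]1.[Br-:3]`.

The step is a displacement of bromide by an amine of the same chain, which closes a ring. On the left, N1 carries a methyl group, a methylene group and a four-carbon chain, and C2 at the far end of that chain bears Br3. On the right stands a five-membered ring with a positively charged nitrogen, beside a bromide ion. N1-C2 forms and C2-Br3 breaks.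

So what barrier would you guess? The forecaster reasoned that charges would separate with nothing around them for support. It concluded that this should push the barrier up. It thought bromide should leave easily, and it thought the tethered chain should be well placed for attack. The forecaster judged that the large framework could also help the developing charges a little. The forecaster argued that the two groups on N1 and a slightly bent approach should work against all this.

And the bonds at the transition state? The forecaster reasoned that bromide would have to be largely gone before the attraction of the charges and the new bond repaid the cost. It expected C2-Br3 to be clearly stretched. It expected N1-C2 to be fairly short, because the ring tether should favour a compact contact.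

Now turn to the calculation. Both geometries and energies were obtained with a neural network potential, OrbMol v2. Counting starts at the path's first minimum, in gas-phase electronic energy, save where noted.

How high is the climb? The calculation shows a barrier of 24.5 kcal/mol, and the blind guess of 24.0 kcal/mol for the barrier came out 0.5 kcal/mol too low. For the balance between the two sides, this step shows a reaction energy of -8.3 kcal/mol between the two end minima, the products lying together as an ion pair. The barrier is that of a single initial conformer.

Next, look at the geometry. Wiberg bond orders were taken from GFN2-xTB.

Take the forming bond. The product gives N1-C2 of length 1.51 Å at the path's product end. Next comes N1-C2 at 2.01 Å at the saddle, and the guess of 2.05 Å for N1-C2 lay 0.04 Å too long. The saddle point also carries an N1-C2 bond order of 0.35.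

What about the bond that breaks? The saddle point carries a C2-Br3 bond order of 0.53. The reactant gives a C2-Br3 distance of 1.96 Å at the reactant end of the path. Beside it stands C2-Br3 at 2.53 Å at the saddle point, and the forecast of 2.60 Å for C2-Br3 was 0.07 Å too long. The potential approximates ωB97M-V with def2-TZVPD.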